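`C/[N:3]=[N+:4](/[NH-:1])[CH:6]=O`

Question: what does replacing the hydrogen on C6 by a methyl group do to the barrier and to the transition state of this acyl shift between two nitrogen atoms?

The parent reaction is `C/[N:3]=[N+:4](/[NH-:1])[CH:6]=O>>C/[N:3]=[N:4]/[NH:1][CH:6]=O`, and its methyl counterpart starts from `C/[N:3]=[N+:4](/[NH-:1])[C:6](C)=O`. As drawn, C6 is a carbonyl carbon bound to N4, which carries the formal positive charge. N4 is flanked by N1, which carries a hydrogen and the formal negative charge, and by N3, which bears a methyl group. In the step N1-C6 forms and C6-N4 breaks, and the reacting atoms N1, N4 and C6 make up a ring of three atoms at the transition state. The varied group sits directly on C6, the atom that takes part in both changing bonds.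

The forecaster pictured C6 at the saddle point as bound partly to both nitrogen atoms, with the carbonyl oxygen taking up extra negative charge. The forecaster reasoned that a methyl group would feed electron density to C6 and would make it a poorer target for N1. The forecaster argued that a methyl group would also find less room than a hydrogen around C6 in so tight an arrangement. It reasoned further that the methyl group would stabilise the starting structure somewhat. The hydrogen member was therefore expected to have the lower barrier, by a clear but limited margin.

As a convention, energies are given in electronic energy at ωB97M-V/def2-TZVP//B3LYP-D3(BJ)/def2-SVP in the gas phase, unless something else is named, and a barrier is counted from the minimum at the reactant end of the path. On the ordering of the two members, the blind forecast that the hydrogen member would have the lower barrier holds: the barrier in electronic energy above the minimum at the reactant end of the path at ωB97M-V/def2-TZVP//B3LYP-D3(BJ)/def2-SVP in the gas phase for the methyl member, 20.1 kcal/mol, is higher than that for the hydrogen member, 18.3 kcal/mol. In the calculation, the barrier in electronic energy above the minimum at the reactant end of the path at ωB97M-V/def2-TZVP//B3LYP-D3(BJ)/def2-SVP in the gas phase of the methyl member lies 1.8 kcal/mol above that of the hydrogen member. The blind forecast of 2.5 kcal/mol for the gap by which the hydrogen member would lie below the other, both barriers taken in electronic energy above the minimum at the reactant end of the path at ωB97M-V/def2-TZVP//B3LYP-D3(BJ)/def2-SVP in the gas phase, came out 0.7 kcal/mol too large, which counts as a hit.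

Now the two transition states, bond by bond. For the new bond, N1-C6 at the transition state of the methyl member, 1.84 Å, is longer than that bond at the transition state of the hydrogen member, 1.79 Å. For the bond to the departing nitrogen, C6-N4 at the transition state of the methyl member, 1.70 Å, is longer than that bond at the transition state of the hydrogen member, 1.65 Å. Within the hydrogen member, C6-N4 at the transition state of the hydrogen member, 1.65 Å, is shorter than N1-C6, 1.79 Å. As for how far the bonds have come, the bond orders are of Wiberg's kind, in the IAO basis, at B3LYP-D3(BJ)/def2-SVP. By that count, the two members are about the same in the share of its change in bond order that N1-C6 has made and the share of its change in bond order that C6-N4 has made, all at the transition state, and at the transition state of the methyl member, N1-C6 and C6-N4 are about equally far along. Along the path, the transition state is early in both members. At the product end of the step, the reaction energy in electronic energy between the minima at the two ends of the path at ωB97M-V/def2-TZVP//B3LYP-D3(BJ)/def2-SVP in the gas phase for the methyl member, -39.0 kcal/mol, is higher than that for the hydrogen member, -41.5 kcal/mol. The geometry's own level assigns a barrier for the hydrogen member of 18.8 kcal/mol in electronic energy above the minimum at the reactant end of the path at B3LYP-D3(BJ)/def2-SVP in the gas phase. The other reaction comes to a barrier for the methyl member of 20.6 kcal/mol in electronic energy above the minimum at the reactant end of the path at B3LYP-D3(BJ)/def2-SVP in the gas phase.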